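How high is the barrier for this step, and what does the climb look like on the way up? We start at the board, with the whole step drawn out: `c1csc(C[C:3](c2nccs2)=[O:4])n1.[RuH:5]<-1<-2<-3<-4<-56(<-[NH:6](CC[O]6)C)<-[cH]6[cH]5[cH]4[cH]3[cH]2[cH]61>>c1csc(C[C@H:3](c2nccs2)[OH:4])n1.[Ru:5]<-1<-2<-3<-4<-56(<-[cH]7[cH]1[cH]2[cH]3[cH]5[cH]74)[N:6](CC[O]6)C`. What happens here is the reduction of a carbonyl group by a ruthenium hydride and the amine bound beside it. Reading the left side first, we find the ketone, with C3 doubly bonded to O4. One thiazole ring sits directly on C3, joined through the carbon between its nitrogen and its sulfur, and a second thiazole ring reaches C3 through a methylene group. Behind the structures and energies stands a neural network potential named OrbMol v2. Now we look at the metal. At the start Ru5 bears benzene and an amino alkoxide. Ru5 carries H5 as its hydride, and N6 carries H6 along with a methyl group. An ethylene bridge runs from N6 to the alkoxide oxygen, and that oxygen also sits on Ru5, which closes a chelate ring around the metal. On the product side we find a secondary alcohol, with C3 as a stereocentre and the former H6 on O4, while N6 has become an amide on Ru5. As drawn, C3-H5 and O4-H6 form, and Ru5-H5 and N6-H6 break. This is a single step of the cycle, from a complex treated as formed. The drawing leaves several things open, and we write them down as questions. Do the partners stay in one another's company at both ends of the step, or do they drift apart? How does the ketone lie against the metal fragment? Do H5 and H6 travel together, or does one run ahead? And is there a stop along the way?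

We take the two ends first. At the start and at the end the two drawn molecules lie together as one complex. In the arrangement computed, the aromatic ring on C3 faces the ring ligand of Ru5. No bond lengths are given for the start and the end, as too few were checked. Now we turn to the saddle point, beginning with the bonds being made. C3-H5 reads 1.41 Å in the transition state, and O4-H6 is 1.70 Å at the saddle point. The bonds being broken come next on the board. Ru5-H5 measures 1.77 Å in the transition state, and N6-H6 is 1.04 Å in the transition structure. We add the frame around them. At the saddle point O4-C3 is 1.26 Å, and at the transition state Ru5-N6 stands at 2.15 Å. The angle Ru5-H5-C3 is 149° in the transition structure, and the angle N6-H6-O4 is 161° at the saddle. At this saddle point the hydride is in motion, and the proton stays on nitrogen. A stop on the way, at an ion pair in which only the hydride has moved, is not ruled out by this method, and it would mean a second saddle point.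

We finish with the energies. OrbMol v2 imitates ωB97M-V/def2-TZVPD, and a small network taught at this level on like steps corrected its electronic energies. Zero-point energy is left out of the electronic energies, while a hydrogen moves in this step. Barriers are counted from the first minimum, as gas-phase electronic energy. We read off a climb of 8.7 kcal/mol to the saddle point. Just one starting conformer and arrangement of the partners was followed. The step ends 3.0 kcal/mol below its start, and we write down 11.7 kcal/mol for the reverse step.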